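What happens to the atoms of this molecule when it reacts, and how high is the barrier on the way?

Begin with the groups on the reacting atoms, as drawn in `C/[N:4]=[CH:6]/[CH:2]=[C:7](/c1ccccc1Cl)[O:1][C:9](C)=O>>C[N:4](/[CH:6]=[CH:2]\[C:7](c1ccccc1Cl)=[O:1])[C:9](C)=O`. The step drawn here, read from left to right, is a 1,5-shift of an acyl group from oxygen to nitrogen.

In the reactant, N4 is an imine nitrogen: it carries a methyl group and a double bond to C6. C6 bears one hydrogen and is joined by a single bond to C2, which also bears one hydrogen. C2 is joined by a double bond to C7. C7 carries no hydrogen; it bears a phenyl ring with a chlorine on the ring carbon next to the point of attachment, and it bears O1. O1 is the oxygen of an enol ester. Its second bond goes to C9, the carbonyl carbon of an acetyl group, and C9 also bears a methyl group and its own carbonyl oxygen. Read along the chain, the atoms run N4, C6, C2, C7, O1, with the acetyl group on the O1 end and N4 at the other end, where it has no bond to C9.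

One molecule goes in and one comes out. The N4-C9 bond forms and the O1-C9 bond breaks. Four bonds of the chain change order as well. C7-O1 rises to a double bond, and C2-C7 drops to a single bond. C6-C2 rises to a double bond, and N4-C6 drops to a single bond. No bond of the chlorophenyl ring or of either methyl group changes.

New in the product are an amide at N4, which now bears the methyl group, C6 and the acetyl carbon C9; a ketone at C7, with O1 as its carbonyl oxygen; and a carbon-carbon double bond between C6 and C2, each of which keeps its hydrogen.

Both barriers count from the reactant at its lowest located minimum, at B3LYP-D3(BJ)/def2-SVP, with geometries and harmonic frequencies of that level, as an ideal gas at 298.15 K and 1 atm; in this class one molecule passes through the saddle point. From electronic to Gibbs free energy a barrier adds three changes: zero-point energy, thermal enthalpy, and entropy times minus the temperature. A correction of +2.1 kcal/mol leads from 8.7 kcal/mol in electronic energy to 10.8 kcal/mol in free energy. By itself the entropy term is +2.8 kcal/mol: on one molecule's way to the saddle point, translation and nearly all rotation stay as they were. Four in five of 96 counted reactions of the class show a correction from +1.2 kcal/mol to +2.5 kcal/mol, median +2.0 kcal/mol; here it lies inside that range. Among these reactions a correction of +2.0 kcal/mol brought the electronic barrier to the one in free energy, within a margin of 0.8 kcal/mol, in at least four cases in five. This reaction's own sum, 10.7 kcal/mol, misses the computed 10.8 kcal/mol by 0.1 kcal/mol: inside the margin.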